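`C[S@@:7](=O)[O:5][CH2:3][C:8](c1ccccc1)=[CH2:6]`

Note to self, bonds to track in this step, C6-S7 and C3-O5: `C[S@@:7](=O)[O:5][CH2:3][C:8](c1ccccc1)=[CH2:6]>>C[S@:7](=O)([CH2:6][C:8](c1ccccc1)=[CH2:3])=[O:5]`. As drawn, from left to right, this step is a [2,3] rearrangement of an allyl sulfinate to an allyl sulfone. The reactant, `[CH2:6]=[C:8]([CH2:3][O:5][S@@:7](C)=O)c1ccccc1`, is the sulfinate: S7 carries a methyl group, an unlabelled doubly bonded oxygen, and O5, which links it by a single bond to the methylene carbon C3. C3 is joined to C8, and C8 carries a phenyl group and a double bond to the terminal methylene carbon C6. The product is the sulfone `[CH2:3]=[C:8]([CH2:6][S:7](C)(=O)=[O:5])c1ccccc1`. C6-S7 forms and C3-O5 breaks. O5-S7 rises to a double bond, and S7 then has two doubly bonded oxygens, the methyl group and C6 around it. C6-C8 drops to a single bond and C8-C3 rises to a double bond. In the product, C3 is the terminal methylene carbon, and C6 is the methylene carbon between C8 and S7. The structures are the gas-phase ones throughout, and a solvent model is laid on them in single-point calculations; one level serves throughout, B3LYP-D3(BJ)/def2-SVP, and the energies are electronic; a barrier is counted from the reactant at its lowest located minimum. In the gas phase this step's barrier is 36.1 kcal/mol; in a conductor-like polarizable continuum model of toluene it is 34.1 kcal/mol: the change of medium shifts the barrier by -2.0 kcal/mol. In the class as counted, 96 steps, the median of the shifts is -1.7 kcal/mol, and -2.4 kcal/mol to -1.4 kcal/mol is the span of eight in ten; this step, itself counted, lies within that span. If a further step of this class is in question, to get the barrier in the conductor-like model of toluene, take 1.7 kcal/mol off the one in the gas phase; the margin that goes with the estimate is 0.7 kcal/mol (so far does the span reach from its median); the margin tells how well the one medium's barrier can stand in for the other's, nothing on the continuum model's accuracy. Carried out on this step, the rule gives 36.1 kcal/mol less 1.7 kcal/mol, that is 34.4 kcal/mol; computed in the conductor-like model of toluene, the barrier is 34.1 kcal/mol; the two lie 0.3 kcal/mol apart, inside the margin; had nothing been taken off, 2.0 kcal/mol would lie between the two.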